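`CC(C)C[C:6]#[CH:2].C[S:4][OH:1]`

C6-H1, C2-S4 and O1-H1 are the bonds to be made and broken in `CC(C)C[C:6]#[CH:2].C[S:4][OH:1]>>CC(C)C/[CH:6]=[CH:2]/[S@@:4](C)=[O:1]`.

The step drawn here, read from left to right, is a syn addition of a sulfenic acid to an alkyne over five centres, giving the vinyl sulfoxide.

Which of the three are new, and which is gone? C6-H1 and C2-S4 are new on the product side, and O1-H1 is gone: H1 passes from O1 to C6.

What are the two molecules on the left? One is the terminal alkyne `[CH:2]#[C:6]CC(C)C`: C2 carries one hydrogen, and C6 carries the methylene end of an isobutyl group. The other is the sulfenic acid `C[S:4][OH:1]`, in which S4 bears a methyl group and O1, and O1 bears H1.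

What stands on the right? One molecule, the vinyl sulfoxide `CC(C)C/[CH:6]=[CH:2]/[S@@:4](C)=[O:1]`. C6-C2 is a double bond there. C6 holds the former H1 and the isobutyl group, and C2 holds its hydrogen and S4. S4 bears the methyl group, C2 and O1, and O1 is drawn doubly bonded to sulfur.

The two levels differ in how the energy is computed, not in the structures: the geometries are those of B3LYP-D3(BJ)/def2-SVP; the energies are electronic, in the gas phase; by reaction energy is meant the difference between the separate, relaxed molecules of the two sides.

At B3LYP/def2-SVP this step's reaction energy is -19.3 kcal/mol; at B3LYP-D3(BJ)/def2-SVP it is -25.0 kcal/mol, a shift of -5.7 kcal/mol.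

Over 339 counted steps of this class, the shift has its median at -6.9 kcal/mol; -9.5 kcal/mol to -5.3 kcal/mol holds eight of ten; among those counted, this step lies inside that span.

Given a further step of the class, its reaction energy at B3LYP/def2-SVP less 6.9 kcal/mol stands for the one at B3LYP-D3(BJ)/def2-SVP, with a margin of 2.6 kcal/mol, that span's farthest reach from its median; that margin is on the change of level alone.

For this step the rule yields -19.3 kcal/mol less 6.9 kcal/mol, that is -26.2 kcal/mol, against -25.0 kcal/mol at B3LYP-D3(BJ)/def2-SVP, 1.2 kcal/mol away, inside the margin; taken over unchanged, the value at B3LYP/def2-SVP would lie 5.7 kcal/mol from the one at B3LYP-D3(BJ)/def2-SVP.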